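Look at the ring in `Cc1o[n:7][n:1][cH:2]1` with me. It has five members: an oxygen, the two nitrogens N7 and N1, the carbon C2, and a carbon that carries a methyl group. That methyl-bearing carbon sits between the oxygen and C2. What hangs on C2? One hydrogen, H2, and its ring neighbour on the other side is N1, which as drawn carries no hydrogen at all. N7 stands between N1 and the oxygen.

Now turn to the product, `CC1=[C+:2][NH:1][N-:7]O1`. Where has H2 gone? It has moved one place round the ring. C2-H2 breaks, and N1-H2 forms. As drawn, C2 is left with a positive formal charge and N7 takes a negative one, while the methyl group and the oxygen stay where they were. Which atoms do the work at the saddle point? C2, N1 and H2, and there they form a ring of three atoms.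

You need a convention once you ask for energies, and it goes like this: the level is B3LYP-D3(BJ)/def2-SVP in the gas phase and the energies are given in electronic energy, unless something else is named; a barrier is counted from the minimum at the reactant end of the path.

Two questions are open. How high is the climb for this shift of a hydrogen between two neighbouring ring atoms? And how much does the answer move when the energies are taken again at the other levels?

For the climb itself, the calculation finds that with the saddle point and the minima on both sides kept as optimised at B3LYP-D3(BJ)/def2-SVP, the barrier in electronic energy above the minimum at the reactant end of the path in the gas phase comes to 93.7 kcal/mol at B3LYP-D3(BJ)/def2-SVP, 93.5 kcal/mol at B3LYP/def2-SVP, 94.4 kcal/mol at M06-2X/def2-TZVP and 94.3 kcal/mol at ωB97M-V/def2-TZVP.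

And what lies at the other end of the path? The calculation gives a reaction energy of 47.4 kcal/mol in electronic energy between the minima at the two ends of the path at B3LYP-D3(BJ)/def2-SVP in the gas phase. Then it gives a reaction energy of 47.3 kcal/mol in electronic energy between the minima at the two ends of the path at B3LYP/def2-SVP//B3LYP-D3(BJ)/def2-SVP in the gas phase. Next comes a reaction energy of 47.9 kcal/mol in electronic energy between the minima at the two ends of the path at M06-2X/def2-TZVP//B3LYP-D3(BJ)/def2-SVP in the gas phase. The fourth value is a reaction energy of 47.8 kcal/mol in electronic energy between the minima at the two ends of the path at ωB97M-V/def2-TZVP//B3LYP-D3(BJ)/def2-SVP in the gas phase.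

Now the shifts of the barrier, in the same order of levels. Set against B3LYP-D3(BJ)/def2-SVP, B3LYP/def2-SVP//B3LYP-D3(BJ)/def2-SVP moves the barrier, counted from the minimum at the reactant end of the path, by 0.2 kcal/mol, which counts as about the same, both in electronic energy in the gas phase. Set against B3LYP-D3(BJ)/def2-SVP, M06-2X/def2-TZVP//B3LYP-D3(BJ)/def2-SVP moves the barrier, counted from the minimum at the reactant end of the path, by 0.7 kcal/mol, which counts as about the same, both in electronic energy in the gas phase. Set against B3LYP-D3(BJ)/def2-SVP, ωB97M-V/def2-TZVP//B3LYP-D3(BJ)/def2-SVP moves the barrier, counted from the minimum at the reactant end of the path, by 0.6 kcal/mol, which counts as about the same, both in electronic energy in the gas phase.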